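Which bonds change in the step `CO[C:4](=O)[C@@:7]1(C)[CH:3]=[CH:5][CH:2]=[C:8]1CC#N>>CO[C:4](=O)[C@@:8]1(CC#N)[C:7](C)=[CH:3][CH:5]=[CH:2]1`, between which atoms, and what barrier does the step carry? In `CO[C:4](=O)[C@@:7]1(C)[CH:3]=[CH:5][CH:2]=[C:8]1CC#N` the five-membered carbon ring is made up of C7, C3, C5, C2 and C8. C7 is its one saturated ring atom and a stereocentre. It carries no hydrogen and bears two groups outside the ring: a methyl group and the ester group, attached through the carbonyl carbon C4. One ring neighbour of C7 is C3, which carries one hydrogen. The other is C8, which carries no hydrogen and bears a cyanomethyl group through its methylene carbon. The ring holds two carbon-carbon double bonds as drawn, C5-C3 and C8-C2, and these are joined by the single bond C2-C5.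

As drawn, from left to right, this step is a [1,5]-sigmatropic shift of an acyl group around a cyclopentadiene ring.

The group that moves is the ester group, with C4 as its point of attachment; its carbonyl oxygen and methoxy group stay on C4. It passes from C7 to the neighbouring ring atom C8: C4-C7 breaks and the new bond C4-C8 forms. In the same step the double bonds of the ring change places. C8-C2 drops to a single bond and C5-C3 drops to a single bond, while C2-C5 rises to a double bond and C7-C3 rises to a double bond. The methyl group stays on C7 and the cyanomethyl group stays on C8. In the product `CO[C:4](=O)[C@:8]1(CC#N)[CH:2]=[CH:5][CH:3]=[C:7]1C`, C8 is the saturated ring atom and bears both the ester group and the cyanomethyl group, while C7 is a doubly bonded ring carbon that bears the methyl group.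

Electronic energies in the gas phase, barriers from the reactant at its lowest located minimum; both levels on geometries from B3LYP-D3(BJ)/def2-SVP. The barrier of this step: 31.1 kcal/mol at B3LYP-D3(BJ)/def2-SVP; 32.3 kcal/mol at B3LYP-D3(BJ)/def2-TZVP; the move, +1.2 kcal/mol. Among the 136 steps of its class computed alike the median move is +0.3 kcal/mol; between -0.4 kcal/mol and +0.8 kcal/mol lie eight of ten: this step lies over the upper end of that span. The class's median move, +0.3 kcal/mol, is small: what counts on a next step of this class computed alike is the allowance: the barrier at B3LYP-D3(BJ)/def2-SVP with the median added came within 0.7 kcal/mol of the barrier at B3LYP-D3(BJ)/def2-TZVP in eight of ten or more of these steps. For this step the sum did not come within the allowance: 31.4 kcal/mol, 0.9 kcal/mol from its barrier at B3LYP-D3(BJ)/def2-TZVP; taken as it is, the barrier at B3LYP-D3(BJ)/def2-SVP misses that at B3LYP-D3(BJ)/def2-TZVP by 1.2 kcal/mol; this step is one of the 136 steps counted.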